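The question is which bonds change in this step, and how its barrier stands among the steps of its class. Read off as drawn, the reaction `COC/[N:1]=[C:8](\C)[O:9][C:6](C)=O>>COC[N:1]([C:8](C)=[O:9])[C:6](C)=O` has a methoxymethyl group on N1, a methyl group and O9 on C8, and on C6 a methyl group and a carbonyl oxygen that carries no label. As drawn, from left to right, this step is a Mumm rearrangement.

The reactant is an open chain, an isoimide. N1 is joined to C8 by a double bond, and its other bond goes to the methylene end of the methoxymethyl group. C8 has three neighbours: N1, O9 and its methyl group. O9 is a bridge, singly bonded to C8 and to C6, and C6 is the carbonyl carbon of an acetyl group. The double bond has a drawn configuration: the methylene end on N1 and the methyl group on C8 stand on one side of it, and O9 stands on the side of N1 that bears no group. N1 and O9 are both neighbours of C8, and C6 stands three bonds from N1 along the chain through O9 and C8.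

In the step, the new bond N1-C6 forms and O9-C6 breaks, so the acetyl group passes from O9 to N1. In the same step C8-O9 rises to a double bond and C8-N1 drops to a single bond. C6 keeps its methyl group and its carbonyl oxygen. The product is an imide: N1 now bears two acetyl groups and the methoxymethyl group, and O9 is the carbonyl oxygen of C8.

The geometries come from B3LYP-D3(BJ)/def2-SVP; the barriers, electronic energies in the gas phase, count from the reactant at its lowest located minimum. -2.9 kcal/mol: by so much this step's barrier moves from M06-2X/def2-TZVP, 21.1 kcal/mol, to ωB97M-V/def2-TZVP, 18.2 kcal/mol. Over 39 steps of the class, computed alike, that change has a median of -2.5 kcal/mol; its middle eight tenths run from -2.9 kcal/mol to -2.1 kcal/mol: this step lies at the lower edge of that span. A next step of this class computed alike: its barrier at M06-2X/def2-TZVP plus the class's median, give or take 0.4 kcal/mol, is what to expect at ωB97M-V/def2-TZVP: it held in eight of ten or more of these steps. For this step the sum is 18.6 kcal/mol and the barrier at ωB97M-V/def2-TZVP 18.2 kcal/mol: 0.4 kcal/mol apart, within the allowance.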